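The question: what barrier does the calculation give for the step from `COC(=O)c1ccc([C@@:1]2(C)[CH2:6][C:9](=O)[O:8]2)cc1` to its two products at each level of theory, and by how much does each barrier differ from the one at the level of the geometry?

C1 of `COC(=O)c1ccc([C@@:1]2(C)[CH2:6][C:9](=O)[O:8]2)cc1` carries a methyl group and a benzene ring, and that ring holds an ester group at the position opposite C1. C1 is also bonded to the methylene carbon C6 and to the ring oxygen O8. The carbonyl carbon C9 links C6 and O8, and these four atoms make up a four-membered ring. In this step C6-C1 breaks and O8-C9 breaks. C6-C9 rises to a double bond in the ketene `C=C=O`, and C1-O8 rises to a double bond in the ketone `COC(=O)c1ccc(C(C)=O)cc1`. The step drawn here, read from left to right, is a [2+2] cycloreversion of a beta-lactone to a ketene and a carbonyl compound.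

The saddle point and the minima on both sides were optimised at B3LYP-D3(BJ)/def2-SVP, and every other level here is a single point on those structures. Three questions are open. How high is the saddle point at the level of the optimisation? What do the other levels give for this same saddle point? By how much does each of them differ from the level of the optimisation?

Barriers are counted from the reactant at its lowest located minimum; unless something else is named they are given in electronic energy, in the gas phase, at B3LYP-D3(BJ)/def2-SVP. For `COC(=O)c1ccc([C@@]2(C)CC(=O)O2)cc1`, the calculation finds a barrier of 47.6 kcal/mol in electronic energy above the reactant at its lowest located minimum at B3LYP-D3(BJ)/def2-SVP in the gas phase. The next two levels share one functional and differ in basis set. The first of the pair keeps the basis set of the optimisation and gives a barrier of 53.6 kcal/mol in electronic energy above the reactant at its lowest located minimum at PBE0-D3(BJ)/def2-SVP//B3LYP-D3(BJ)/def2-SVP in the gas phase. Its partner gives a barrier of 51.4 kcal/mol in electronic energy above the reactant at its lowest located minimum at PBE0-D3(BJ)/def2-TZVP//B3LYP-D3(BJ)/def2-SVP in the gas phase. Another functional comes next, again with two basis sets. With the first of these, the computed value is a barrier of 56.0 kcal/mol in electronic energy above the reactant at its lowest located minimum at M06-2X/6-31G(d)//B3LYP-D3(BJ)/def2-SVP in the gas phase. With the second, the same saddle point has a barrier of 53.8 kcal/mol in electronic energy above the reactant at its lowest located minimum at M06-2X/6-311+G(d,p)//B3LYP-D3(BJ)/def2-SVP in the gas phase. One further functional remains, with a single basis set, and it gives a barrier of 55.4 kcal/mol in electronic energy above the reactant at its lowest located minimum at ωB97X-D/def2-TZVP//B3LYP-D3(BJ)/def2-SVP in the gas phase.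

Now the reaction energies, taken between `COC(=O)c1ccc([C@@]2(C)CC(=O)O2)cc1` on the left and the ketone and the ketene on the right, in the same order of levels. The level of the optimisation gives a reaction energy of 25.9 kcal/mol in electronic energy between the separate, relaxed molecules of the two sides at B3LYP-D3(BJ)/def2-SVP in the gas phase. The first pair of single points gives a reaction energy of 34.1 kcal/mol in electronic energy between the separate, relaxed molecules of the two sides at PBE0-D3(BJ)/def2-SVP//B3LYP-D3(BJ)/def2-SVP in the gas phase and a reaction energy of 29.8 kcal/mol in electronic energy between the separate, relaxed molecules of the two sides at PBE0-D3(BJ)/def2-TZVP//B3LYP-D3(BJ)/def2-SVP in the gas phase. The second pair gives a reaction energy of 31.2 kcal/mol in electronic energy between the separate, relaxed molecules of the two sides at M06-2X/6-31G(d)//B3LYP-D3(BJ)/def2-SVP in the gas phase and a reaction energy of 26.1 kcal/mol in electronic energy between the separate, relaxed molecules of the two sides at M06-2X/6-311+G(d,p)//B3LYP-D3(BJ)/def2-SVP in the gas phase. The remaining level gives a reaction energy of 26.2 kcal/mol in electronic energy between the separate, relaxed molecules of the two sides at ωB97X-D/def2-TZVP//B3LYP-D3(BJ)/def2-SVP in the gas phase.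

That leaves the third question, level by level against the optimisation. For the first pair, going from B3LYP-D3(BJ)/def2-SVP to PBE0-D3(BJ)/def2-SVP//B3LYP-D3(BJ)/def2-SVP, in electronic energy in the gas phase, raises the barrier, counted from the reactant at its lowest located minimum, by 6.1 kcal/mol. For its partner, going from B3LYP-D3(BJ)/def2-SVP to PBE0-D3(BJ)/def2-TZVP//B3LYP-D3(BJ)/def2-SVP, in electronic energy in the gas phase, raises the barrier, counted from the reactant at its lowest located minimum, by 3.9 kcal/mol. Turning to the second pair, going from B3LYP-D3(BJ)/def2-SVP to M06-2X/6-31G(d)//B3LYP-D3(BJ)/def2-SVP, in electronic energy in the gas phase, raises the barrier, counted from the reactant at its lowest located minimum, by 8.4 kcal/mol. For its other member, going from B3LYP-D3(BJ)/def2-SVP to M06-2X/6-311+G(d,p)//B3LYP-D3(BJ)/def2-SVP, in electronic energy in the gas phase, raises the barrier, counted from the reactant at its lowest located minimum, by 6.3 kcal/mol. Finally, going from B3LYP-D3(BJ)/def2-SVP to ωB97X-D/def2-TZVP//B3LYP-D3(BJ)/def2-SVP, in electronic energy in the gas phase, raises the barrier, counted from the reactant at its lowest located minimum, by 7.8 kcal/mol.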